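`CC(O)[CH:6](C)C[CH2:4][OH:1]`

Start with the bonds that have to be made and broken among C6, C4, O1 and H6, and read them off `CC(O)[CH:6](C)C[CH2:4][OH:1]>>CC(O)[C:6]1(C)C[CH2:4]1.[OH2:1]`. Sorted by what happens to the bonds, this step stands with steps that start from one molecule, from two public data sets, recomputed at one level, in which likewise a carbon-carbon bond forms, a hydrogen-oxygen bond forms, a carbon-hydrogen bond breaks and a carbon-oxygen bond breaks. Membership goes by the changing bonds and by which of them share an atom, not by what else the molecule bears; the largest member has 10 non-hydrogen atoms.

What is the reactant? It is an open-chain diol with five carbons in its main chain, a methyl branch and two hydroxyl groups. Where do you find C4? It is the methylene carbon at one end of the chain, and it bears O1 of the primary hydroxyl group. And C6? It is a tertiary carbon linked to C4 through one unlabelled methylene. C6 bears H6, the methyl branch and a two-carbon side group with its hydroxyl on the carbon attached to C6. Which bonds change? C6-H6 breaks and C4-O1 breaks, while O1-H6 forms and C6-C4 forms, all in the same step. At the saddle point, C6, C4, O1 and H6 form a ring of four atoms. What is new in the products? The organic product is a cyclopropane: its three-membered ring holds C6, C4 and the methylene between them. C6 now bears the methyl group, the side group and two ring bonds, and C4 is a ring methylene. O1 now bears the former H6 and its original hydrogen as a water molecule.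

Both barriers count from the minimum at the reactant end of the path, at B3LYP-D3(BJ)/def2-SVP, with geometries and harmonic frequencies of that level, as an ideal gas at 298.15 K and 1 atm; in this class one molecule passes through the saddle point. Zero-point energy, thermal enthalpy and entropy all change on the way up; the first two changes, and minus the temperature times the third, make the electronic barrier a free energy of activation. For this step the calculation gives 95.5 kcal/mol in electronic energy and 89.3 kcal/mol in free energy: its correction is -6.2 kcal/mol. Among 34 steps of this class the correction runs from -6.7 kcal/mol to -3.3 kcal/mol in four cases of five, with -4.8 kcal/mol as its median; the step told here lies inside that range. Taking 4.8 kcal/mol off the electronic barrier of each of these steps gave the one in free energy to within 1.9 kcal/mol in at least four cases in five: the margin to keep. 95.5 kcal/mol less 4.8 kcal/mol leaves 90.7 kcal/mol; computed: 89.3 kcal/mol; the gap, 1.4 kcal/mol, lies inside the margin.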